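`[H]/N=[C:1](/[O:6][CH:8](C)[OH:4])[CH:9]=C`

The bonds that change lie in a ring of six atoms at the saddle point: C1, O6, C8, O4, H4 and C9. The starting material is `[H]/N=[C:1](/[O:6][CH:8](C)[OH:4])[CH:9]=C`. In it C1 carries the imine nitrogen, the vinyl carbon C9 and the oxygen O6. O6 is tied to C8, and C8 holds a methyl group and the hydroxyl group made of O4 and H4. The whole step reads `[H]/N=[C:1](/[O:6][CH:8](C)[OH:4])[CH:9]=C>>C[CH:8]=[O:4].N=[C:1]=[O:6].C=[CH2:9]`.

Going round the ring, O4-H4 breaks and C9-H4 forms, which puts the hydroxyl hydrogen on the vinyl carbon. C1-C9 breaks, and that releases `C=C`. C8-O6 breaks, which cuts the rest in two. C8-O4 rises to a double bond and gives `CC=O`. C1-O6 rises to a double bond and gives `N=C=O`. One molecule ends as three fragments in the same step.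

The saddle point and the minima on both sides of it were optimised at B3LYP-D3(BJ)/def2-SVP. Every other level named below is a single point on those geometries. How high is the climb, and how far does the number depend on the level that is asked?

A word on conventions comes before any energy: energies are given in electronic energy at B3LYP-D3(BJ)/def2-SVP in the gas phase, unless something else is named, and a barrier is counted from the minimum at the reactant end of the path.

What does the dispersion term do to the climb? As the calculation has it, at B3LYP-D3(BJ)/def2-SVP, in electronic energy, the D3(BJ) dispersion term moves the barrier, counted from the minimum at the reactant end of the path, by 0.3 kcal/mol, which counts as about the same.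

Now the two levels with the other basis set. For this saddle point, going from B3LYP-D3(BJ)/def2-SVP to M06-2X/def2-TZVP//B3LYP-D3(BJ)/def2-SVP, in electronic energy in the gas phase, raises the barrier, counted from the minimum at the reactant end of the path, by 10.5 kcal/mol. For the remaining level, going from B3LYP-D3(BJ)/def2-SVP to ωB97M-V/def2-TZVP//B3LYP-D3(BJ)/def2-SVP, in electronic energy in the gas phase, raises the barrier, counted from the minimum at the reactant end of the path, by 8.3 kcal/mol.

With the shifts told, the heights themselves can be set side by side. In full, on the geometries optimised at B3LYP-D3(BJ)/def2-SVP, the saddle point's and those of the minima on both sides, the barrier in electronic energy above the minimum at the reactant end of the path in the gas phase comes to 52.8 kcal/mol at B3LYP-D3(BJ)/def2-SVP, 53.1 kcal/mol at B3LYP/def2-SVP, 63.2 kcal/mol at M06-2X/def2-TZVP and 61.0 kcal/mol at ωB97M-V/def2-TZVP.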